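`O=C[C:1]1=[C:7](Cl)[C@H:5]2CC[C@@H:9]1[C:2]2=[O:4]`

What sits on the reacting atoms? C1 carries the aldehyde group and C7 carries the chlorine, and these two atoms share the ring double bond. C5 stands next to C7, and C9 stands next to C1. Both C5 and C9 are bridgeheads, tied to each other by a two-carbon chain and by C2, the carbonyl carbon of the one-atom bridge, whose oxygen is O4. The step as drawn is `O=C[C:1]1=[C:7](Cl)[C@H:5]2CC[C@@H:9]1[C:2]2=[O:4]>>O=C[C:1]1=[CH:9]CC[CH:5]=[C:7]1Cl.[C-:2]#[O+:4]`. As drawn, from left to right, this step is a cheletropic loss of carbon monoxide from a cyclic ketone to a diene.

What has to change? Two bonds break, C5-C2 and C9-C2. C5-C7 and C1-C9 rise to double bonds, C2-O4 rises to a triple bond, and C7-C1 drops to a single bond. C2 leaves with O4 as carbon monoxide.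

What could one foresee for the climb from structures alone? The forecaster reasoned that the bridged skeleton would give back energy as the bridge departs. It thought that conjugation of the new diene with the aldehyde group would ease the passage. It also reasoned that so stable a leaving molecule would make the transition state early. Breaking two carbon-carbon single bonds at once should still cost energy. And the far end of the path? The forecaster reasoned that the lost bonds would be repaid by the new ring double bond, the stronger carbon-oxygen bond, the release of the bicyclic skeleton and the extended conjugation. It expected the fragmentation to be clearly downhill.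

Any number needs a convention before it means anything. Energies are given in electronic energy at ωB97M-V/def2-TZVP//B3LYP-D3(BJ)/def2-SVP in the gas phase, unless something else is named, and a barrier is counted from the reactant at its lowest located minimum. On that convention the saddle point stands at a barrier in electronic energy above the reactant at its lowest located minimum at ωB97M-V/def2-TZVP//B3LYP-D3(BJ)/def2-SVP in the gas phase that comes to 36.9 kcal/mol. The blind forecast of 28.0 kcal/mol for the barrier in electronic energy above the reactant at its lowest located minimum at ωB97M-V/def2-TZVP//B3LYP-D3(BJ)/def2-SVP in the gas phase was 8.9 kcal/mol too low.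

But is a bare electronic energy the quantity to quote? Adding the vibrational ground state gives a barrier in electronic energy with zero-point energy above the reactant at its lowest located minimum at ωB97M-V/def2-TZVP//B3LYP-D3(BJ)/def2-SVP in the gas phase that comes to 34.2 kcal/mol. The enthalpy version is a barrier in enthalpy above the reactant at its lowest located minimum at ωB97M-V/def2-TZVP//B3LYP-D3(BJ)/def2-SVP in the gas phase that comes to 34.7 kcal/mol. Moving on to free energy, the calculation arrives at a barrier in free energy (harmonic, 1 atm) above the reactant at its lowest located minimum at ωB97M-V/def2-TZVP//B3LYP-D3(BJ)/def2-SVP in the gas phase that comes to 33.3 kcal/mol. Treating the low modes separately yields a barrier in free energy (low modes after Grimme, 1 atm) above the reactant at its lowest located minimum at ωB97M-V/def2-TZVP//B3LYP-D3(BJ)/def2-SVP in the gas phase that comes to 33.7 kcal/mol.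

What about the reference state? The standard state of a free energy for dissolved species is the fixed concentration, in place of a fixed pressure, at which each species is counted. With that reference, the harmonic treatment yields a barrier in free energy (harmonic, 1 M) above the reactant at its lowest located minimum at ωB97M-V/def2-TZVP//B3LYP-D3(BJ)/def2-SVP in the gas phase that comes to 33.3 kcal/mol. The low-mode treatment yields a barrier in free energy (low modes after Grimme, 1 M) above the reactant at its lowest located minimum at ωB97M-V/def2-TZVP//B3LYP-D3(BJ)/def2-SVP in the gas phase that comes to 33.7 kcal/mol.

A sceptic must also ask what happens when only the functional and the basis set are exchanged. Keeping the structures of the saddle point and of the minima on both sides as B3LYP-D3(BJ)/def2-SVP gave them, the barrier in electronic energy above the reactant at its lowest located minimum in the gas phase is 33.9 kcal/mol at B3LYP-D3(BJ)/def2-SVP, 34.3 kcal/mol at M06-2X/def2-TZVP, 38.7 kcal/mol at PBE0-D3(BJ)/def2-TZVP and 36.9 kcal/mol at ωB97M-V/def2-TZVP. How far does each alternative stand from the level of the geometry? Set against B3LYP-D3(BJ)/def2-SVP, M06-2X/def2-TZVP//B3LYP-D3(BJ)/def2-SVP moves the barrier, counted from the reactant at its lowest located minimum, by 0.4 kcal/mol, which counts as about the same, both in electronic energy in the gas phase. Set against B3LYP-D3(BJ)/def2-SVP, PBE0-D3(BJ)/def2-TZVP//B3LYP-D3(BJ)/def2-SVP raises the barrier, counted from the reactant at its lowest located minimum, by 4.8 kcal/mol, both in electronic energy in the gas phase.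

Where, then, does the step lead? The path ends with a reaction energy in electronic energy between the minima at the two ends of the path at ωB97M-V/def2-TZVP//B3LYP-D3(BJ)/def2-SVP in the gas phase that comes to 6.7 kcal/mol. The level of the geometry has a reaction energy in electronic energy between the minima at the two ends of the path at B3LYP-D3(BJ)/def2-SVP in the gas phase that comes to 9.1 kcal/mol. Full separation brings a reaction energy in electronic energy between the separate, relaxed molecules of the two sides at ωB97M-V/def2-TZVP//B3LYP-D3(BJ)/def2-SVP in the gas phase that comes to 8.9 kcal/mol. The blind forecast of -21.0 kcal/mol for the reaction energy in electronic energy between the separate, relaxed molecules of the two sides at ωB97M-V/def2-TZVP//B3LYP-D3(BJ)/def2-SVP in the gas phase was 29.9 kcal/mol too low.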